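How high is the barrier when this lactone splits into a ketone and ketene, and what does that number count?

Look first at `C[C@@:5]1(c2ncco2)[CH2:8][C:2](=O)[O:6]1`. Its ring has four members. C5 carries a methyl group, an oxazole ring and the ring oxygen O6. C8 is a methylene carbon joining C5 to the carbonyl carbon C2, and C2 is bonded to O6. To reach `C[C:5](=[O:6])c1ncco1` and `[CH2:8]=[C:2]=O`, C8-C5 breaks and O6-C2 breaks, while C5-O6 rises to a double bond and C8-C2 rises to a double bond.

From these structures one would expect the opening of the small ring to help. The forecaster reasoned that forming ketene is costly. It thought that conjugation of the new ketone with the oxazole ring would ease that cost, and that the methyl group on C5 would do the same. The step should then be uphill overall. The climb to the saddle point should exceed that reaction energy. The forecaster pictured a strongly asynchronous transition state in which C8-C5 stretches first; it reasoned that the oxazole and the ring oxygen would partly delocalize the zwitterionic or diradical character. The forecaster expected that bond to be hard to break even with this help.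

Before any figure, fix the convention: unless something else is named, an energy here is an electronic energy at ωB97M-V/def2-TZVP on geometries from B3LYP-D3(BJ)/def2-SVP in the gas phase, and a barrier is counted from the reactant at its lowest located minimum. The calculation assigns the fragmentation a 28.5 kcal/mol reaction energy in electronic energy between the separate, relaxed molecules of the two sides at ωB97M-V/def2-TZVP//B3LYP-D3(BJ)/def2-SVP in the gas phase. The blind forecast of 17.0 kcal/mol for the reaction energy in electronic energy between the separate, relaxed molecules of the two sides at ωB97M-V/def2-TZVP//B3LYP-D3(BJ)/def2-SVP in the gas phase came out 11.5 kcal/mol too low. The saddle point stands at a barrier of 56.9 kcal/mol in electronic energy above the reactant at its lowest located minimum at ωB97M-V/def2-TZVP//B3LYP-D3(BJ)/def2-SVP in the gas phase. For the height of that saddle point, the blind forecast of 44.0 kcal/mol for the barrier in electronic energy above the reactant at its lowest located minimum at ωB97M-V/def2-TZVP//B3LYP-D3(BJ)/def2-SVP in the gas phase came out 12.9 kcal/mol too low.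

That figure is a bare electronic energy, and the same saddle point can be quoted in other kinds of energy. Next along the ladder comes a barrier of 53.8 kcal/mol in electronic energy with zero-point energy above the reactant at its lowest located minimum at ωB97M-V/def2-TZVP//B3LYP-D3(BJ)/def2-SVP in the gas phase. The following rung is a barrier of 54.3 kcal/mol in enthalpy above the reactant at its lowest located minimum at ωB97M-V/def2-TZVP//B3LYP-D3(BJ)/def2-SVP in the gas phase. Then comes a barrier of 53.6 kcal/mol in free energy (harmonic, 1 atm) above the reactant at its lowest located minimum at ωB97M-V/def2-TZVP//B3LYP-D3(BJ)/def2-SVP in the gas phase.

The treatment of low modes after Grimme places each vibration's entropy between that of a harmonic oscillator and that of a free rotor, closer to the rotor the softer the vibration, and it leaves zero-point energy and enthalpy harmonic. With that treatment the calculation has a barrier of 53.3 kcal/mol in free energy (low modes after Grimme, 1 atm) above the reactant at its lowest located minimum at ωB97M-V/def2-TZVP//B3LYP-D3(BJ)/def2-SVP in the gas phase.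

The standard state is the final rung. The harmonic treatment there gives a barrier of 53.6 kcal/mol in free energy (harmonic, 1 M) above the reactant at its lowest located minimum at ωB97M-V/def2-TZVP//B3LYP-D3(BJ)/def2-SVP in the gas phase. The treatment after Grimme gives a barrier of 53.3 kcal/mol in free energy (low modes after Grimme, 1 M) above the reactant at its lowest located minimum at ωB97M-V/def2-TZVP//B3LYP-D3(BJ)/def2-SVP in the gas phase.

That leaves the starting point of the count. The reactant is a single molecule, and the path begins at a minimum of its own. Counted from there, the saddle point stands at a barrier of 56.9 kcal/mol in electronic energy above the minimum at the reactant end of the path at ωB97M-V/def2-TZVP//B3LYP-D3(BJ)/def2-SVP in the gas phase.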